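`C/[CH:2]=[CH:3]/[CH:1]=[CH2:5].O=C1C=CC(=O)[CH:8]=[C:7]1Br`

I start with the ring of six atoms in which the bonds change: C5, C1, C3, C2, C8 and C7. Four of them come from the diene `[CH2:5]=[CH:1]/[CH:3]=[CH:2]/C`, in the chain C5, C1, C3, C2, and C2 carries the methyl group. The other two, C7 and C8, are the double bond of `O=C1C=CC(=O)[C:7](Br)=[CH:8]1`, and C7 carries the bromine. Two bonds form: C5-C7 and C2-C8. C1-C3 rises to a double bond. C5-C1 drops to a single bond. C3-C2 and C7-C8 each drop to a single bond. The calculation has this saddle point as endo. I fix that and move on to the open questions. How high is the barrier? Counted from where? What do the same geometries give at other levels?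

I need a convention now. Unless something else is named, an energy here is an electronic energy at ωB97M-V/def2-TZVP on geometries from B3LYP-D3(BJ)/def2-SVP in the gas phase, and a barrier is counted from the separated molecules. The climb for this step comes to a 12.7 kcal/mol barrier in electronic energy above the separated molecules at ωB97M-V/def2-TZVP//B3LYP-D3(BJ)/def2-SVP in the gas phase.

Now the starting point. What other zero does the path offer? The step also has a 17.3 kcal/mol barrier in electronic energy above the complex of the two partners at ωB97M-V/def2-TZVP//B3LYP-D3(BJ)/def2-SVP in the gas phase.

I want the distance between the two zeros as well, at the level of the geometries. Counted from the complex of the two partners the barrier in electronic energy at B3LYP-D3(BJ)/def2-SVP in the gas phase is 8.3 kcal/mol higher than counted from the separated molecules. Keep basis-set superposition in mind: with a double-zeta basis, partners that sit close use each other's basis functions, so the complex and the saddle point both come out a few kcal/mol too low relative to the separated molecules.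

I leave the zero there and turn to the level. What does each one give for the same saddle point? The barrier in electronic energy above the separated molecules in the gas phase, always with the saddle point and the minima on both sides as optimised at B3LYP-D3(BJ)/def2-SVP, comes to 6.2 kcal/mol at B3LYP-D3(BJ)/def2-SVP, 20.9 kcal/mol at B3LYP/6-31G(d), 15.1 kcal/mol at ωB97X-D/def2-TZVP and 12.7 kcal/mol at ωB97M-V/def2-TZVP.

Next, the shifts against the level of the geometries. Going from B3LYP-D3(BJ)/def2-SVP to B3LYP/6-31G(d)//B3LYP-D3(BJ)/def2-SVP, in electronic energy in the gas phase, raises the barrier, counted from the separated molecules, by 14.7 kcal/mol. I take the second shift the same way. Going from B3LYP-D3(BJ)/def2-SVP to ωB97X-D/def2-TZVP//B3LYP-D3(BJ)/def2-SVP, in electronic energy in the gas phase, raises the barrier, counted from the separated molecules, by 8.9 kcal/mol.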